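`Cl[C:9]([CH:4]=[CH2:3])=[CH2:7].N#CCOC(=O)[CH:2]=[CH2:1]`

How does the group on C9 of the diene change the barrier of this cycloaddition, and which other quantity changes along with it? That is a good question to take slowly, and the place to begin is the drawing, before any energy.

Take the chloro member as the model: `Cl[C:9]([CH:4]=[CH2:3])=[CH2:7].N#CCOC(=O)[CH:2]=[CH2:1]>>N#CCOC(=O)[C@H:2]1[CH2:7][C:9](Cl)=[CH:4][CH2:3][CH2:1]1`. The diene `[CH2:3]=[CH:4][C:9](=[CH2:7])Cl` is a chain of four carbons: C3 is bonded to C4, C4 to C9, and C9 to C7. C3 and C7 are methylene ends, C4 carries one hydrogen, and the chlorine sits on C9. The partner `[CH2:1]=[CH:2]C(=O)OCC#N` is the same in all five members. Its C1 is a methylene end, and its C2 carries one hydrogen and the ester group, which has a cyanomethyl group on its oxygen. Of the four atoms that take up a new bond, C2 alone bears a group other than hydrogen. The varied group stands on C9, which takes up no new bond but is bonded directly to C7 and to C4.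

Two bonds form, C3-C1 and C7-C2, and the reacting atoms make a ring of six atoms at the transition state. C1-C2 drops to a single bond, C3-C4 drops to a single bond, C9-C7 drops to a single bond, and C4-C9 rises to a double bond. In the product `N#CCOC(=O)[C@@H:2]1[CH2:1][CH2:3][CH:4]=[C:9](Cl)[CH2:7]1` the double bond joins C4 and C9, the group stays on C9, and C7 links C9 to C2.

What differs from member to member is the group on C9 alone. Three members put a halogen atom straight on C9: chloro in `[CH2:3]=[CH:4][C:9](=[CH2:7])Cl`, fluoro in `[CH2:3]=[CH:4][C:9](=[CH2:7])F` and bromo in `[CH2:3]=[CH:4][C:9](=[CH2:7])Br`. Two put a carbon there: trifluoromethyl in `[CH2:3]=[CH:4][C:9](=[CH2:7])C(F)(F)F`, whose carbon carries three fluorines, and methyl in `[CH2:3]=[CH:4][C:9](=[CH2:7])C`, whose carbon carries three hydrogens. Keep those two groups in mind, halogen on C9 and carbon on C9.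

Before any number, try what a forecaster could say from these drawings. The forecaster reasoned that the ester group would draw electron density out of the C1-C2 double bond, and it reasoned that the barrier would depend on how much density the diene could push toward the dienophile. The forecaster judged that methyl was the only donor of the five and expected that it would give the lowest barrier. The forecaster thought that the trifluoromethyl group would pull density strongly from the diene and expected that it would give the highest barrier. The forecaster reasoned that the halogens would fall between these two, each withdrawing inductively and donating weakly through its lone pairs. The forecaster judged that fluoro would sit nearest the trifluoromethyl case, with the strongest withdrawal and little given back, though that last premise is probably mistaken, as fluorine is the strongest π donor of these halogens. The forecaster thought that bromo would be the best of the halogens, being the least electronegative and the most polarizable, and it expected chloro between bromo and fluoro.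

Now the calculation can speak. Throughout, energies are given in electronic energy at ωB97M-V/def2-TZVP//B3LYP-D3(BJ)/def2-SVP in the gas phase, unless something else is named, and a barrier is counted from the separated molecules. The blind forecast that the barriers would rise in the order the methyl member, the bromo member, the chloro member, the fluoro member and the trifluoromethyl member does not hold: in rising order of the barrier in electronic energy above the separated molecules at ωB97M-V/def2-TZVP//B3LYP-D3(BJ)/def2-SVP in the gas phase: the trifluoromethyl member, 13.5 kcal/mol; the methyl member, 14.6 kcal/mol; the bromo member, 15.9 kcal/mol, and the chloro member, 16.2 kcal/mol, about the same; the fluoro member, 17.3 kcal/mol. The five barriers span a range of 3.8 kcal/mol between the lowest and the highest value of the barrier in electronic energy above the separated molecules at ωB97M-V/def2-TZVP//B3LYP-D3(BJ)/def2-SVP in the gas phase in the series.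

Which quantity goes beside these barriers next? Take the reaction energy. In rising order of the reaction energy in electronic energy between the separate, relaxed molecules of the two sides at ωB97M-V/def2-TZVP//B3LYP-D3(BJ)/def2-SVP in the gas phase: the trifluoromethyl member, -50.6 kcal/mol; the bromo member, -48.1 kcal/mol, and the chloro member, -47.9 kcal/mol, and the methyl member, -47.7 kcal/mol, and the fluoro member, -47.3 kcal/mol, about the same.

The second quantity is a length. The two forming bonds can be measured at the transition state, member by member. The optimised structures of the halogen members have lengths of 2.10 Å for C3-C1 and 2.44 Å for C7-C2 at the transition state of the chloro member, lengths of 2.07 Å for C3-C1 and 2.47 Å for C7-C2 at the transition state of the fluoro member and lengths of 2.11 Å for C3-C1 and 2.44 Å for C7-C2 at the transition state of the bromo member. The two members with carbon on C9 have lengths of 2.15 Å for C3-C1 and 2.42 Å for C7-C2 at the transition state of the trifluoromethyl member and lengths of 2.06 Å for C3-C1 and 2.49 Å for C7-C2 at the transition state of the methyl member.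

Does the C3-C1 distance at the transition state go along with the barrier here?

Among the five members, in five of the seven pairs that differ in both, the lower barrier in electronic energy above the separated molecules at ωB97M-V/def2-TZVP//B3LYP-D3(BJ)/def2-SVP in the gas phase goes with the longer C3-C1 distance at the transition state, in the other two with the shorter: the two do not go one way together; in two further pairs the barrier differs though that distance does not.

By bond order is meant the Wiberg bond order in the IAO basis, at B3LYP-D3(BJ)/def2-SVP. Now take how far the new bonds have come in each member. Among the halogens, the two forming bonds have made 35% of their change in bond order on average at the transition state of the chloro member, the two forming bonds have made 36% of their change in bond order on average at the transition state of the fluoro member and the two forming bonds have made 35% of their change in bond order on average at the transition state of the bromo member. With carbon on C9, the two forming bonds have made 33% of their change in bond order on average at the transition state of the trifluoromethyl member, and the two forming bonds have made 35% of their change in bond order on average at the transition state of the methyl member.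

How evenly do the two bonds change? The halogen members carry a synchronicity of 0.76 at the transition state of the chloro member, a synchronicity of 0.73 at the transition state of the fluoro member and a synchronicity of 0.77 at the transition state of the bromo member. The two members with carbon on C9 carry a synchronicity of 0.80 at the transition state of the trifluoromethyl member and a synchronicity of 0.70 at the transition state of the methyl member.

On the place of the saddle point along the path, the transition state is early in all five members. Two members add a fact of their own. At the transition state of the methyl member, C3-C1 is further along than C7-C2, and C3-C1 is further along than C7-C2 at the transition state of the fluoro member.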